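Notes to self, one group swapped. The partner that stays the same in both reactions is `C=[CH:1][O:6]O`, with C1 as the vinyl carbon carrying O6 of the peroxide unit. The other partner is an acid: `O=[C:5](O)[OH:3]` in the hydroxy member, `C[C:5](=O)[OH:3]` in the methyl member. In each acid C5 is the carbonyl carbon and O3 is the hydroxyl oxygen that leaves it. Beside the carbonyl oxygen and O3, C5 carries the group that varies: a second hydroxyl group or a methyl group. Written out with labels, the hydroxy reaction is `O=[C:5](O)[OH:3].C=[CH:1][O:6]O>>O=[C:5](O)[O:6]O.C=[CH:1][OH:3]`. Two bonds form and two break: C5-O6 forms, O3-C1 forms, C5-O3 breaks, C1-O6 breaks. The reacting atoms make a ring of four atoms at the transition state. The varied group stands directly on C5, the atom where one bond forms and another breaks.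

The forecaster reasoned that C5 must accept O6 while still holding O3. It thought a hydroxyl neighbour would stabilise such an oxygen-rich centre. A methyl group would make C5 less willing to accept a fourth partner. A second hydroxyl group should also offer a proton-relay site for the shuffle around O3. The forecaster expected the hydroxy member to have the lower barrier, and it guessed a definite size for the gap.

What follows is electronic energy at ωB97M-V/def2-TZVP on geometries from B3LYP-D3(BJ)/def2-SVP in the gas phase wherever nothing else is named, with each barrier counted from the complex of the two partners. The blind forecast that the hydroxy member would have the lower barrier does not hold: the barrier in electronic energy above the complex of the two partners at ωB97M-V/def2-TZVP//B3LYP-D3(BJ)/def2-SVP in the gas phase for the methyl member, 83.6 kcal/mol, is lower than that for the hydroxy member, 88.4 kcal/mol. As for the size of the gap, the blind forecast of 3.0 kcal/mol for the gap by which the hydroxy member would lie below the other, both barriers taken in electronic energy above the complex of the two partners at ωB97M-V/def2-TZVP//B3LYP-D3(BJ)/def2-SVP in the gas phase, came out 7.8 kcal/mol too large. Member to member, the barrier in electronic energy above the complex of the two partners at ωB97M-V/def2-TZVP//B3LYP-D3(BJ)/def2-SVP in the gas phase of the hydroxy member lies 4.8 kcal/mol above that of the methyl member.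

Now the two transition states. Bond orders are Wiberg bond orders in the IAO basis, at B3LYP-D3(BJ)/def2-SVP. The varied group stands on C5, so the two bonds at C5 come next. For the forming one, C5-O6 at the transition state of the hydroxy member, 1.67 Å, is shorter than that bond at the transition state of the methyl member, 1.72 Å. For the breaking one, C5-O3 at the transition state of the methyl member, 1.56 Å, is longer than that bond at the transition state of the hydroxy member, 1.51 Å. Over at C1, and for how far each bond has come, the two members are about the same in the O3-C1 distance, the C1-O6 distance, the share of its change in bond order that C5-O6 has made, the share of its change in bond order that O3-C1 has made, the share of its change in bond order that C5-O3 has made and the share of its change in bond order that C1-O6 has made, all at the transition state.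

Here are the full sets of four distances. The hydroxy member's saddle point shows 1.67 Å for C5-O6 and 1.75 Å for O3-C1 and 1.51 Å for C5-O3 and 1.84 Å for C1-O6 at the transition state of the hydroxy member. The methyl member's shows 1.72 Å for C5-O6 and 1.75 Å for O3-C1 and 1.56 Å for C5-O3 and 1.82 Å for C1-O6 at the transition state of the methyl member. At the transition state of the methyl member, O3-C1 and C5-O6 are about equally far along. C1-O6 is further along than O3-C1 at the transition state of the hydroxy member, and at the transition state of the hydroxy member, C5-O3 is less advanced than C1-O6. The transition state is central in both members.

As for where the step ends, the reaction energy in electronic energy between the minima at the two ends of the path at ωB97M-V/def2-TZVP//B3LYP-D3(BJ)/def2-SVP in the gas phase for the hydroxy member, 8.9 kcal/mol, is higher than that for the methyl member, 5.1 kcal/mol.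

One more pair of barriers belongs in these notes. The hydroxy member shows a barrier for the hydroxy member of 89.6 kcal/mol in electronic energy above the complex of the two partners at B3LYP-D3(BJ)/def2-SVP in the gas phase. The methyl member shows a barrier for the methyl member of 84.4 kcal/mol in electronic energy above the complex of the two partners at B3LYP-D3(BJ)/def2-SVP in the gas phase.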